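`C[Si](C)(C)[C@H:1]1[CH:3]=[CH:2][O:9]1>>C[Si](C)(C)/[CH:1]=[CH:3]/[CH:2]=[O:9]`

`COC(=O)c1ccc([C@H:1]2[CH:3]=[CH:2][O:9]2)cc1>>COC(=O)c1ccc(/[CH:1]=[CH:3]/[CH:2]=[O:9])cc1`

The two reactions drawn here belong to one class: read from left to right, each is a four-electron ring opening of a 2H-oxete.

Swap one group and you go from one drawing to the other: the group on C1 is a trimethylsilyl in the trimethylsilyl member and a 4-(methoxycarbonyl)phenyl in the 4-(methoxycarbonyl)phenyl member. Each starting molecule is a four-membered ring of three carbons and one oxygen, with one double bond in it. Going round, C1 is joined to C3, C3 to C2 by the double bond, C2 to O9, and O9 back to C1. C1 is the ring's saturated carbon and carries one hydrogen besides the group. In both reactions O9-C1 breaks and the ring opens. O9-C2 rises to a double bond, C3-C1 rises to a double bond, and C2-C3 drops to a single bond. The changed group stands directly on C1, an atom of the bond that breaks. In the trimethylsilyl member, silicon is attached to C1 and bears three methyl groups. In the 4-(methoxycarbonyl)phenyl member, a benzene ring is attached to C1, and the ester group stands further off, on the ring carbon opposite that attachment. Each product is an open-chain aldehyde: C2 with O9 is the aldehyde group, attached to C3, and the double bond between C3 and C1 is drawn trans, with the group still on C1.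

Which barrier is the lower is said only for gaps over 1.0 kcal/mol; the level and the medium stay the same throughout: B3LYP-D3(BJ)/def2-SVP, in the gas phase; each structure is optimised at B3LYP-D3(BJ)/def2-SVP, and the harmonic frequencies are computed on it at the same level; both members' barriers are counted from the reactant at its lowest located minimum; a free energy here means 298.15 K and an ideal gas at 1 atm for every molecule.

In electronic energy the barrier is 25.4 kcal/mol for the trimethylsilyl member and 17.4 kcal/mol for the 4-(methoxycarbonyl)phenyl member; the gap is 8.0 kcal/mol, and the lower barrier is the 4-(methoxycarbonyl)phenyl member's.

The trimethylsilyl member comes to a barrier of 23.1 kcal/mol in free energy, the 4-(methoxycarbonyl)phenyl member to one of 16.3 kcal/mol; the 4-(methoxycarbonyl)phenyl member's is the lower by 6.8 kcal/mol.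

Between electronic energy and free energy the two barriers move by -2.3 kcal/mol (the trimethylsilyl member) and -1.1 kcal/mol (the 4-(methoxycarbonyl)phenyl member); the gap between the two, counted as the 4-(methoxycarbonyl)phenyl member's barrier less the trimethylsilyl member's, changes from -8.0 kcal/mol to -6.8 kcal/mol, by 1.2 kcal/mol.

Taking the counted pairs of the class together, 368 pairs of 264 reactions, the same change of the kind of energy moves a barrier by 1.9 kcal/mol in the median and a pair's gap by 0.4 kcal/mol, sizes without sign; eight of ten gaps move by 1.0 kcal/mol or less; where the gap is called in electronic energy, in 296 pairs, the order holds in free energy in 282, turns in none and is too close to call in 14; this pair is one of those counted.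

Turning to a further pair of the class, take the gap in electronic energy as the estimate of the gap in free energy, usually to within 1.0 kcal/mol; a barrier by itself moves by 1.9 kcal/mol in the median, at least twice as far as a gap (0.4 kcal/mol); these numbers leave aside how near the harmonic treatment comes to the truth.

For this pair the gap's move is 1.2 kcal/mol: beyond the 1.0 kcal/mol that covers eight cases of ten; the pair's order holds: the 4-(methoxycarbonyl)phenyl member has the lower barrier in electronic energy and in free energy.

How often such an estimate holds was counted on some computed cases of the class; for further cases it may hold less often.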